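`CC1=N[CH2:3][CH2:6][O:2]1`

The forecaster thought first of what is left on C6 once the ring opens. The starting material `CC1=N[CH2:3][CH2:6][O:2]1` is a five-membered ring in which C3 is bonded to the ring nitrogen and to C6, and C6 is bonded to O2 and carries H6. In the step drawn, `CC1=N[CH2:3][CH2:6][O:2]1>>C/C(=N/[CH3:3])[O+:2]=[CH-:6]`, C3-C6 breaks, C6-H6 breaks and C3-H6 forms. C3 ends as a methyl group on nitrogen, and C6 ends as a terminal carbon attached only to O2 and one hydrogen, drawn with a formal negative charge next to a positive oxygen. The three reacting atoms make a three-membered ring at the transition state.

The forecaster reasoned that such a terminal carbon would be very unstable compared with the closed ring. It reasoned that donation from the oxygen lone pair could help that carbon exist, but that this would not pay for a lost carbon-carbon bond. The forecaster judged the methyl group on the ring carbon to be remote, and expected it to change nothing of note. From all this the forecaster expected a very costly climb. The forecaster argued that a step so costly in energy should have a transition state that looks like the open product. The ring bond was expected to be largely gone there. The hydrogen was expected to sit closer to C3 than to C6, while the forecaster thought that it would not yet be at a normal bond distance from C3.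

Now to the geometry that comes out of the calculation. It starts with C3-C6 at 1.55 Å at the reactant end of the path and C6-H6 at 1.10 Å. The saddle point found by the calculation has C3-H6 at 1.26 Å and C6-H6 at 1.39 Å and C3-C6 at 2.35 Å at the transition state. On the two distances to the hydrogen, C6-H6 at the transition state, 1.39 Å, is longer than C3-H6, 1.26 Å. At the other end of the path the calculation gives C3-H6 at 1.11 Å at the product end of the path.

How far have the bonds changed at that point? A word on definitions: the charges are IAO charges and the bond orders are of Wiberg's kind, in the IAO basis, at B3LYP-D3(BJ)/def2-SVP. By the calculation, on average the three forming and breaking bonds stand at 62% of their change in bond order at the transition state, and it gives a synchronicity of 0.94 at the transition state. For the bond from C6 to oxygen the calculation gives a bond order of 1.16 for C6-O2 at the transition state. As for the course of the path, the path has a single stage.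

The cost is the remaining question, and here energies are given in electronic energy at M06-2X/def2-TZVP//B3LYP-D3(BJ)/def2-SVP in the gas phase, unless something else is named, and a barrier is counted from the minimum at the reactant end of the path. The calculation gives an 89.0 kcal/mol barrier in electronic energy above the minimum at the reactant end of the path at M06-2X/def2-TZVP//B3LYP-D3(BJ)/def2-SVP in the gas phase. Across the whole step it gives a reaction energy of 79.5 kcal/mol in electronic energy between the minima at the two ends of the path at M06-2X/def2-TZVP//B3LYP-D3(BJ)/def2-SVP in the gas phase.

The guesses can now be taken one by one. On the new bond to hydrogen: the blind forecast of 1.30 Å for C3-H6 at the transition state came out 0.04 Å too long, which counts as a hit. On the old one: the forecast of 1.40 Å for C6-H6 came out 0.01 Å too long, which counts as a hit. On where the saddle point lies: the blind forecast that the transition state would be late holds: the saddle point is late. On the height of the climb: the blind forecast of 98.0 kcal/mol for the barrier in electronic energy above the minimum at the reactant end of the path at M06-2X/def2-TZVP//B3LYP-D3(BJ)/def2-SVP in the gas phase came out 9.0 kcal/mol too high.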